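The forecaster reasoned from two structures. They are `CC(C)/[C:2]([C:3](C)=[O:7])=[C:4](\C)[CH3:8]>>CC(C)/[C:2](=[C:3](\C)[OH:7])[C:4](C)=[CH2:8]`. The forecaster thought at once of a hydrogen passing from a methyl carbon to a carbonyl oxygen, with the enone ending up a conjugated dienol.

What does the drawing itself say? C2 bears an isopropyl group and is double-bonded to C4. C4 carries two methyl groups, and C8 is one of them. C3 is joined to C2, carries a methyl group and is double-bonded to O7. H8 stands on C8 on the left and on O7 on the right. C8-C4 and C2-C3 rise to double bonds, and C4-C2 and C3-O7 drop to single bonds. As drawn, from left to right, this step is a [1,5] sigmatropic shift of hydrogen from a methyl group, cis to the carbonyl group, to the oxygen of an enone or enal, giving a dienol.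

What would it cost? The forecaster reasoned that the carbon-hydrogen bond would be substantially broken with the oxygen-hydrogen bond only partly made. It also reasoned that the hydrogen would have to pass over a bent arrangement. It concluded that both would add to the barrier. Where should the saddle point lie? The forecaster argued that the dienol would be less stable than the ketone because a carbonyl should be worth more than the extra carbon-carbon double bond. The step should then be uphill, and the transition state should lie toward the product side. The breaking bond was expected to be clearly longer than a normal carbon-hydrogen bond. The forming bond should stay noticeably stretched against a finished hydroxyl. The forecaster concluded that the transition state would be late.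

How high is the climb? Before that can be answered, the terms have to be fixed: what follows is free energy (low modes after Grimme, 1 atm) at ωB97X-D/def2-SVP on geometries from B3LYP-D3(BJ)/def2-SVP in the gas phase, with each barrier counted from the minimum at the reactant end of the path, wherever nothing else is named. The calculation arrives at a barrier that comes to 25.7 kcal/mol in free energy (low modes after Grimme, 1 atm) above the minimum at the reactant end of the path at ωB97X-D/def2-SVP//B3LYP-D3(BJ)/def2-SVP in the gas phase. The blind forecast of 38.0 kcal/mol for the barrier in free energy (low modes after Grimme, 1 atm) above the minimum at the reactant end of the path at ωB97X-D/def2-SVP//B3LYP-D3(BJ)/def2-SVP in the gas phase was 12.3 kcal/mol too high. From one end of the path to the other, the balance is a reaction energy that comes to 8.3 kcal/mol in free energy (low modes after Grimme, 1 atm) between the minima at the two ends of the path at ωB97X-D/def2-SVP//B3LYP-D3(BJ)/def2-SVP in the gas phase.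

Where does the hydrogen stand at the top of that climb? A yardstick is needed for each side. The path opens with H8-C8 measuring 1.10 Å at the reactant end of the path. The saddle point has H8-C8 measuring 1.37 Å at the transition state. The forecast of 1.40 Å for H8-C8 was 0.03 Å too long, which counts as a hit. On the oxygen side, the path closes with H8-O7 measuring 0.97 Å at the product end of the path. The optimised saddle point has H8-O7 measuring 1.25 Å at the transition state. The forecast of 1.26 Å for H8-O7 was 0.01 Å too long, which counts as a hit.

Distances leave one question open, and it needs a measure of bonding: by bond order is meant the Wiberg bond order in the IAO basis, by charge the IAO charge, at B3LYP-D3(BJ)/def2-SVP. What of the four bonds in the frame? The two on their way to double bonds show a bond order of 1.36 for C8-C4 at the transition state and a bond order of 1.35 for C2-C3. Opposite them stand a bond order of 1.35 for C4-C2 and a bond order of 1.41 for C3-O7.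

Does charge travel with the hydrogen? The path starts with H8 with a charge of 0.15 e at the reactant end of the path, beside C8 with a charge of -0.39 e and O7 with a charge of -0.42 e. The saddle point carries H8 with a charge of 0.27 e at the transition state, beside C8 with a charge of -0.46 e and O7 with a charge of -0.44 e.

That leaves the two bonds to H8. The saddle point has a bond order of 0.41 for H8-O7 and a bond order of 0.44 for H8-C8. How far has each come? H8-O7 stands at 50% of its change in bond order, and H8-C8 stands at 55% of its change in bond order. At the transition state, H8-C8 and H8-O7 are about equally far along. On average the two forming and breaking bonds stand at 52% of their change in bond order at the transition state. On the look of the saddle point, the blind forecast that the transition state would be late does not hold: this is a central transition state.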